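Before thinking about any barrier, I look at what the two partners carry: `C[C:8]1=[CH:2]C[CH:1]=[CH:3]1.c1coc(C[CH:9]=[O:4])n1>>C[C:8]1=[CH:3][C@H:1]2C[C@@H:2]1[O:4][C@@H:9]2Cc1ncco1`. In the five-membered ring of the diene, a methyl group sits on C8, right beside the end carbon C2. The other end carbon, C1, is joined to C3 and to the ring methylene. In the aldehyde, C9 carries a hydrogen, the oxygen O4 and a methylene that links it to an oxazole ring.

As drawn, from left to right, this step is a hetero-Diels-Alder reaction of a diene with a heterodienophile.

Two bonds form: C1-C9 and C2-O4. C9-O4 drops to a single bond, and so do C1-C3 and C8-C2, while C3-C8 rises to a double bond. In the product, O4 sits on C2, beside the methyl-bearing C8, and C9 with its oxazole arm sits on C1. At the transition state the reacting atoms form a ring of six atoms, and the shape is exo.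

How high is this step? And when someone quotes its barrier, which barrier do they mean? How far apart do the different kinds of energy stand for this one saddle point?

The setting, unless another is named: electronic energy, ωB97M-V/def2-TZVP//B3LYP-D3(BJ)/def2-SVP, the gas phase, with a barrier measured from the separated molecules.

Starting from the bare energy, the step has a barrier that comes to 21.1 kcal/mol in electronic energy above the separated molecules at ωB97M-V/def2-TZVP//B3LYP-D3(BJ)/def2-SVP in the gas phase. With the zero-point vibrations counted, the calculation has a barrier that comes to 23.5 kcal/mol in electronic energy with zero-point energy above the separated molecules at ωB97M-V/def2-TZVP//B3LYP-D3(BJ)/def2-SVP in the gas phase. Enthalpy brings a barrier that comes to 22.7 kcal/mol in enthalpy above the separated molecules at ωB97M-V/def2-TZVP//B3LYP-D3(BJ)/def2-SVP in the gas phase.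

The free energy of activation is the gap in free energy between the reactants and the saddle point, the quantity that enters a rate expression.

The harmonic treatment gives a barrier that comes to 37.0 kcal/mol in free energy (harmonic, 1 atm) above the separated molecules at ωB97M-V/def2-TZVP//B3LYP-D3(BJ)/def2-SVP in the gas phase. Written as a shift, at B3LYP-D3(BJ)/def2-SVP in the gas phase, free energy (harmonic, 1 atm) in place of electronic energy raises the barrier, counted from the separated molecules, by 15.9 kcal/mol. Treating the low modes after Grimme brings a barrier that comes to 37.6 kcal/mol in free energy (low modes after Grimme, 1 atm) above the separated molecules at ωB97M-V/def2-TZVP//B3LYP-D3(BJ)/def2-SVP in the gas phase.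

The standard state is the last choice to look at. The harmonic figure then becomes a barrier that comes to 35.1 kcal/mol in free energy (harmonic, 1 M) above the separated molecules at ωB97M-V/def2-TZVP//B3LYP-D3(BJ)/def2-SVP in the gas phase. The Grimme figure becomes a barrier that comes to 35.7 kcal/mol in free energy (low modes after Grimme, 1 M) above the separated molecules at ωB97M-V/def2-TZVP//B3LYP-D3(BJ)/def2-SVP in the gas phase.

Where does the step lead?

The step has a reaction energy of -3.2 kcal/mol in electronic energy between the minima at the two ends of the path at B3LYP-D3(BJ)/def2-SVP in the gas phase. The calculation also shows a reaction energy of -8.4 kcal/mol in electronic energy between the minima at the two ends of the path at ωB97M-V/def2-TZVP//B3LYP-D3(BJ)/def2-SVP in the gas phase.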